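`CC(C)O[C:1](/[CH:8]=[N:2]/C)=[CH:4]/[O:3][C:5](C)=O>>CC(C)O/[C:1](=[CH:8]/[N:2](C)[C:5](C)=O)[CH:4]=[O:3]`

`C/[N:2]=[CH:8]/[C:1]([N+](=O)[O-])=[CH:4]\[O:3][C:5](C)=O>>C[N:2](/[CH:8]=[C:1](/[N+](=O)[O-])[CH:4]=[O:3])[C:5](C)=O`

As drawn, from left to right, either reaction is a 1,5-shift of an acyl group from oxygen to nitrogen.

Both reactions share one skeleton. A methyl group sits on the imine nitrogen N2, N2 is double-bonded to C8, C8 is joined to C1, C1 is double-bonded to C4, and C4 carries O3, the oxygen of an acetate: an imine and an enol acetate in one molecule. The acetyl carbon C5 is the part that travels. In the isopropoxy member and the nitro member alike, the N2-C5 bond forms and the O3-C5 bond breaks, and the acetyl group keeps its own oxygen and methyl group. Along the chain, C8-C1 and C4-O3 each rise to a double bond, while N2-C8 and C1-C4 each drop to a single bond. The one group that changes stands on C1, the middle atom of the chain from O3 to N2: an isopropoxy group bonded through oxygen in the isopropoxy member, a nitro group bonded through nitrogen in the nitro member. C1 keeps its three neighbours and lies two bonds from N2 and two from O3. Each product carries the acetyl group on N2 beside its methyl group, a double bond between C8 and C1, and an aldehyde at C4, with the isopropoxy or nitro group still on C1.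

The two barriers have one kind of zero: the reactant at its lowest located minimum; one set of geometries, from B3LYP-D3(BJ)/def2-SVP, serves both kinds of energy, and the harmonic frequencies come from there too; a gap is called only where it is larger than 1.0 kcal/mol; the barriers are told at B3LYP-D3(BJ)/def2-SVP, in the gas phase, all of them; a zero-point-corrected energy holds the electronic energy and the zero-point energy of the harmonic vibrations. The isopropoxy member's barrier stands at 14.3 kcal/mol and the nitro member's at 5.0 kcal/mol in electronic energy; the gap is 9.3 kcal/mol, and the lower barrier is the nitro member's. In the zero-point-corrected energy the calculation gives 14.5 kcal/mol for the isopropoxy member and 4.9 kcal/mol for the nitro member: the two lie 9.6 kcal/mol apart, and the nitro member has the lower barrier. The barriers move by +0.2 kcal/mol for the isopropoxy member and by -0.1 kcal/mol for the nitro member between electronic energy and the zero-point-corrected energy: the gap (the nitro member's barrier less the isopropoxy member's) goes from -9.3 kcal/mol to -9.6 kcal/mol and so moves by 0.3 kcal/mol. Among 171 counted pairs that 150 reactions of the class form, the same change of the kind of energy moves a barrier by 0.2 kcal/mol in the median and a pair's gap by 0.1 kcal/mol, sizes without sign; eight of ten gaps move by 0.3 kcal/mol or less; among the 104 pairs with a called gap in electronic energy the order is the same in the zero-point-corrected energy for 100, the other way round for none and too close to call for 4; this pair is one of those counted. Should a further pair of this class come up, the estimate of the gap in the zero-point-corrected energy is the gap in electronic energy, to within 0.3 kcal/mol in eight cases of ten; a barrier by itself moves by 0.2 kcal/mol in the median, at least twice as far as a gap (0.1 kcal/mol); the 0.3 kcal/mol comes from the spread of the gaps' moves and holds nothing of the error of the harmonic treatment. The gap of this pair moves by 0.3 kcal/mol, which lies within the 0.3 kcal/mol of eight in ten; the order of the two holds, with the nitro member the lower in electronic energy as in the zero-point-corrected energy.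

How often such an estimate holds was counted on some computed cases of the class; for further cases it may hold less often.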